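`C[CH2:5][OH:7].C[C:1](C)=[N:8]c1ccc(Br)cc1`

Notes to self on this step. C5 carries a methyl group, H5 and the hydroxyl oxygen O7, and O7 carries H7. C1 carries two methyl groups and a double bond to N8. N8 carries a phenyl ring with bromine para to it.

The reaction as drawn: `C[CH2:5][OH:7].C[C:1](C)=[N:8]c1ccc(Br)cc1>>C[CH:5]=[O:7].C[CH:1](C)[NH:8]c1ccc(Br)cc1`.

As drawn, from left to right, this step is an uncatalysed transfer of two hydrogens from an alcohol to an imine.

Reading the two sides against each other, H5 moves from C5 to C1 and H7 moves from O7 to N8. H5-C1 and H7-N8 form, while H5-C5 and O7-H7 break. C5-O7 rises to a double bond and C1-N8 drops to a single bond.

The forecaster reasoned that a double transfer with no metal or acid on hand would be costly. It reasoned that C5 would give up H5 reluctantly with only one methyl group next to it. It thought C1 would be a poor acceptor for H5 with its two methyl groups. Those two weak points should set the height of the barrier. The forecaster expected H7 to be the easier particle to move. It reasoned that H7 would slide across to N8 at small cost, so that O7-H7 should change before H5-C1. It pictured the transition state as central between the two ends. The forecaster expected two stages along the path, with the proton motion running ahead of the hydride motion through one saddle point.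

Now along the path. By bond order is meant the Wiberg bond order in the IAO basis. Unless something else is named, barriers are counted from the complex of the two partners and given in electronic energy, in the gas phase, at B3LYP-D3(BJ)/def2-SVP.

Start with the four bonds to H5 and H7: 3% into the stretch of the path in which the bonds change, the electronic energy at B3LYP-D3(BJ)/def2-SVP in the gas phase stands at 11.3 kcal/mol above the complex of the two partners; H5-C1 is 1.92 Å long (bond order 0.04), H7-N8 is 1.62 Å long (0.15), H5-C5 is 1.10 Å long (0.90), O7-H7 is 0.99 Å long (0.72).

Where does the transition state lie? The transition state is reached at 38% of the stretch of the path in which the bonds change.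

How high is that saddle point? The calculation comes to a barrier that comes to 36.8 kcal/mol in electronic energy above the complex of the two partners at ωB97M-V/def2-TZVP//B3LYP-D3(BJ)/def2-SVP in the gas phase, next to a barrier that comes to 30.2 kcal/mol in electronic energy above the complex of the two partners at B3LYP-D3(BJ)/def2-SVP in the gas phase. The blind forecast of 38.0 kcal/mol for the barrier in electronic energy above the complex of the two partners at B3LYP-D3(BJ)/def2-SVP in the gas phase proved 7.8 kcal/mol too high.

And the four bonds at that point? 38% into the stretch of the path in which the bonds change, the electronic energy at B3LYP-D3(BJ)/def2-SVP in the gas phase stands at 30.2 kcal/mol above the complex of the two partners; H5-C1 is 1.53 Å long (bond order 0.31), H7-N8 is 1.12 Å long (0.63), H5-C5 is 1.26 Å long (0.60), O7-H7 is 1.41 Å long (0.26).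

How do O7-H7 and H5-C1 compare there? At the transition state, O7-H7 is further along than H5-C1.

And the two bonds to H5? At the transition state, H5-C5 and H5-C1 are about equally far along. The blind forecast that the transition state would be central holds: early or late is judged here by the bond orders: on average the four forming and breaking bonds have come 51% of their way at the transition state (early under 40%, late over 60%), which makes it central; the place on the way, in per cent of the stretch, is a second measure.

By what point in the stretch have O7-H7 and H5-C1 each reached the midpoint of their change? O7-H7 has made half of its change by 32% of the stretch of the path in which the bonds change, and H5-C1 has made half of its change by 44% of that stretch. For the sequence, the blind forecast that O7-H7 would change before H5-C1 along the path has the numbers leaning in its favour: they put O7-H7 ahead, though not by enough on every measure for a firm call. The forecast that the path would run in two stages does not hold: along the path the bonds change in one stage.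

Next look at H5-C1 and H7-N8 once more: 99% into the stretch of the path in which the bonds change, the electronic energy at B3LYP-D3(BJ)/def2-SVP in the gas phase stands at 7.9 kcal/mol above the complex of the two partners; H5-C1 is 1.11 Å long (bond order 0.87), H7-N8 is 1.02 Å long (0.86), H5-C5 is 1.93 Å long (0.05), O7-H7 is 1.93 Å long (0.04).

The path goes on beyond the point at 99% of that stretch: the energy there is still 12.4 kcal/mol above the minimum at the product end of the path. For the whole step the calculation has a reaction energy of -4.5 kcal/mol in electronic energy between the minima at the two ends of the path at B3LYP-D3(BJ)/def2-SVP in the gas phase.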